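In `C/[N+:1]([CH2-:8])=[CH:6]/[C:9](C)=O.COC[N:4]=[CH2:7]>>COC[N:4]1[CH2:8][N:1](C)[C@H:6]([C:9](C)=O)[CH2:7]1` two bonds have to be made, C6-C7 and C8-N4, and no bond is drawn as breaking. C7-N4 and N1-C6 each drop to a single bond. On the left, N1 bears the formal positive charge and C8 the formal negative charge, while C6 carries the carbonyl group at C9. In the other partner, N4 bears the methoxymethyl group and is doubly bonded to C7. Once both new bonds exist, N1 and N4 stand in one ring with C6, C7 and C8. The drawn product has a five-membered ring.

The step drawn here, read from left to right, is a 1,3-dipolar cycloaddition of an azomethine ylide to an imine.

The transition state taken here is exo, with the carbonyl group at C9 s-cis to the N1-C6 double bond. How high does it stand? One saddle point can carry several numbers, which raises two further questions: which kind of energy is meant, and from which zero is it counted?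

Unless something else is named, barriers are counted from the separated molecules and given in electronic energy, in the gas phase, at ωB97M-V/def2-TZVP//B3LYP-D3(BJ)/def2-SVP. The calculation assigns the step a barrier of 3.8 kcal/mol above the separated molecules, in electronic energy at ωB97M-V/def2-TZVP//B3LYP-D3(BJ)/def2-SVP in the gas phase.

What number comes out once the vibrations enter the count? With the zero-point energy included, the step has a barrier of 5.6 kcal/mol above the separated molecules, in electronic energy with zero-point energy at ωB97M-V/def2-TZVP//B3LYP-D3(BJ)/def2-SVP in the gas phase.

The next kind of energy is enthalpy. The enthalpy of activation is the enthalpy of the transition state minus the enthalpy of the reactants. For this saddle point the computed value is a barrier of 5.0 kcal/mol above the separated molecules, in enthalpy at ωB97M-V/def2-TZVP//B3LYP-D3(BJ)/def2-SVP in the gas phase.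

And the free energy? In the calculation the step comes out with a barrier of 18.4 kcal/mol above the separated molecules, in free energy (harmonic, 1 atm) at ωB97M-V/def2-TZVP//B3LYP-D3(BJ)/def2-SVP in the gas phase.

How does the treatment of the low modes bear on that figure? The alternative treatment brings a barrier of 19.1 kcal/mol above the separated molecules, in free energy (low modes after Grimme, 1 atm) at ωB97M-V/def2-TZVP//B3LYP-D3(BJ)/def2-SVP in the gas phase.

The standard state is the last thing varied here. Changing it leads to a barrier of 16.5 kcal/mol above the separated molecules, in free energy (harmonic, 1 M) at ωB97M-V/def2-TZVP//B3LYP-D3(BJ)/def2-SVP in the gas phase, and to a barrier of 17.2 kcal/mol above the separated molecules, in free energy (low modes after Grimme, 1 M) at ωB97M-V/def2-TZVP//B3LYP-D3(BJ)/def2-SVP in the gas phase.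

From where is the barrier counted? Up to now the zero has been the two molecules apart. The two partners also form a complex, and that minimum stands at the reactant end of the path. Counted from it, the step has a barrier of 9.3 kcal/mol above the complex of the two partners, in electronic energy at ωB97M-V/def2-TZVP//B3LYP-D3(BJ)/def2-SVP in the gas phase. The same zero gives a barrier of 12.8 kcal/mol above the complex of the two partners, in free energy (harmonic, 1 atm) at ωB97M-V/def2-TZVP//B3LYP-D3(BJ)/def2-SVP in the gas phase.

How far apart do the two zeros lie? Counted from the complex of the two partners the barrier in electronic energy at B3LYP-D3(BJ)/def2-SVP in the gas phase is 7.1 kcal/mol higher than counted from the separated molecules. Keep basis-set superposition in mind: with a double-zeta basis, partners that sit close use each other's basis functions, so the complex and the saddle point both come out a few kcal/mol too low relative to the separated molecules.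

Where does the step lead?

The step has a reaction energy that comes to -35.6 kcal/mol between the minima at the two ends of the path, in electronic energy at B3LYP-D3(BJ)/def2-SVP in the gas phase.

The path shows a reaction energy that comes to -42.6 kcal/mol between the minima at the two ends of the path, in electronic energy at ωB97M-V/def2-TZVP//B3LYP-D3(BJ)/def2-SVP in the gas phase.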